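Let us put the step on the board: `O=C(C(F)(F)F)[C:12]1=[CH:7][CH2:6][CH2:3][CH:10]=[CH:2]1.N#C/[CH:11]=[CH:8]/C#N>>O=C(C(F)(F)F)[c:12]1[cH:7][cH:6][cH:3][cH:10][cH:2]1.N#C[CH2:11][CH2:8]C#N`. The molecule on the left is built on a six-membered ring. C12 carries the trifluoroacetyl group and is double-bonded to C7, and C10 is double-bonded to C2. Between C7 and C10 sit two neighbouring ring methylene groups: C6, which holds H6, and C3, which holds H3. Neither of these two carbons carries a substituent of its own, and the trifluoroacetyl group stands two atoms along from C6, on the far side of C7. In the other molecule, C11 and C8 are joined by a double bond, and each carries one cyano group.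

Reading across the arrow, H6-C6 and C3-H3 break, while H6-C11 and H3-C8 form. C11-C8 drops to a single bond, and the ring on the right is a benzene ring that still has the trifluoroacetyl group on C12.

The step drawn here, read from left to right, is a transfer of two hydrogens from a dihydroarene to an alkene, drawn as one step.

How high is the barrier for this step, and how far does that number differ from one level to the next? The saddle point and the minima on both sides were optimised at B3LYP-D3(BJ)/def2-SVP, and every other level we take up is a single point on those structures. Barriers are counted from the separated molecules; unless something else is named they are given in electronic energy, in the gas phase, at B3LYP-D3(BJ)/def2-SVP.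

We begin with the level of the structures themselves, where the calculation finds a barrier of 20.9 kcal/mol in electronic energy above the separated molecules at B3LYP-D3(BJ)/def2-SVP in the gas phase. For the two sides of the arrow we write down a reaction energy of -36.9 kcal/mol in electronic energy between the separate, relaxed molecules of the two sides at B3LYP-D3(BJ)/def2-SVP in the gas phase.

Now we hold the structures still and change the level, taking the remaining names one at a time. The step now carries a barrier of 31.2 kcal/mol in electronic energy above the separated molecules at B3LYP/6-31G(d)//B3LYP-D3(BJ)/def2-SVP in the gas phase. Beside it on the board goes a reaction energy of -36.7 kcal/mol in electronic energy between the separate, relaxed molecules of the two sides at B3LYP/6-31G(d)//B3LYP-D3(BJ)/def2-SVP in the gas phase. In electronic energy in the gas phase, the change from B3LYP-D3(BJ)/def2-SVP to B3LYP/6-31G(d)//B3LYP-D3(BJ)/def2-SVP raises the barrier, counted from the separated molecules, by 10.3 kcal/mol.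

Next we note a barrier of 30.6 kcal/mol in electronic energy above the separated molecules at M06-2X/def2-TZVP//B3LYP-D3(BJ)/def2-SVP in the gas phase. The two sides of the arrow come out with a reaction energy of -38.2 kcal/mol in electronic energy between the separate, relaxed molecules of the two sides at M06-2X/def2-TZVP//B3LYP-D3(BJ)/def2-SVP in the gas phase. In electronic energy in the gas phase, the change from B3LYP-D3(BJ)/def2-SVP to M06-2X/def2-TZVP//B3LYP-D3(BJ)/def2-SVP raises the barrier, counted from the separated molecules, by 9.7 kcal/mol.

That leaves one name on the board, and the saddle point now stands at a barrier of 31.9 kcal/mol in electronic energy above the separated molecules at ωB97M-V/def2-TZVP//B3LYP-D3(BJ)/def2-SVP in the gas phase. For the two sides we write a reaction energy of -37.8 kcal/mol in electronic energy between the separate, relaxed molecules of the two sides at ωB97M-V/def2-TZVP//B3LYP-D3(BJ)/def2-SVP in the gas phase. In electronic energy in the gas phase, the change from B3LYP-D3(BJ)/def2-SVP to ωB97M-V/def2-TZVP//B3LYP-D3(BJ)/def2-SVP raises the barrier, counted from the separated molecules, by 10.9 kcal/mol.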